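`Br[C:4]([CH:8]=[CH2:2])=[CH2:1].c1coc(C[CH:9]=[O:6])c1`

One group changes between the two reactions: the bromo group on C4 of the diene `C=CC(=C)Br` gives way to the methylsulfonyl group of the diene `C=CC(=C)S(C)(=O)=O`. The partner is the aldehyde `O=CCc1ccco1` in both cases. The methylsulfonyl case, drawn with its atom labels, is `CS(=O)(=O)[C:4]([CH:8]=[CH2:2])=[CH2:1].c1coc(C[CH:9]=[O:6])c1>>CS(=O)(=O)[C:4]1=[CH:8][CH2:2][C@@H:9](Cc2ccco2)[O:6][CH2:1]1`.

Reading the drawing as I would any planned ring closure, I start with what has to happen. C2 of the diene bonds to the carbonyl carbon C9, and C1 bonds to the carbonyl oxygen O6. Two bonds form, and a six-membered ring closes through C1, C4, C8, C2, C9 and O6. C9-O6 drops to a single bond, as do C4-C1 and C2-C8, while C8-C4 rises to a double bond. The furan ring takes no part in any of this as drawn.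

Now the position of the change. C4 takes no new bond itself. The group sits right beside C1, one of the two atoms that do, and two bonds away from C2.

That leaves several open questions for a chemist choosing between these two dienes. How high is each barrier? How far has the bond at C1, next to the group, come at the transition state, and how far the bond at C2? How evenly do the two bonds change? Where does the step end?

Take the barrier to begin with. The setting, unless another is named: electronic energy, ωB97M-V/def2-TZVP//B3LYP-D3(BJ)/def2-SVP, the gas phase, with a barrier measured from the separated molecules. Each member's transition state is the exo one; the endo paths are not compared here. Across the swap on C4, from the bromo member to the methylsulfonyl member the barrier in electronic energy above the separated molecules at ωB97M-V/def2-TZVP//B3LYP-D3(BJ)/def2-SVP in the gas phase goes down by 5.2 kcal/mol, from 25.5 kcal/mol to 20.3 kcal/mol.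

Next, the transition states, starting with C1-O6, the bond beside the group, and then C2-C9 at the other end of the diene. By bond order is meant the Wiberg bond order in the IAO basis, at B3LYP-D3(BJ)/def2-SVP. The two members are about the same in the mean share of their change in bond order that the two forming bonds have made, the share of its change in bond order that C2-C9 has made and the share of its change in bond order that C1-O6 has made, all at the transition state. Within the methylsulfonyl member, at the transition state of the methylsulfonyl member, C2-C9 and C1-O6 are about equally far along.

How evenly do the two bonds change in each member? The synchronicity at the transition state of the methylsulfonyl member, 0.96, is larger than that at the transition state of the bromo member, 0.90. As for the position along the path, the transition state is central in both members.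

The step ends at the ring: `BrC1=CC[C@@H](Cc2ccco2)OC1` for the bromo member and `CS(=O)(=O)C1=CC[C@@H](Cc2ccco2)OC1` for the methylsulfonyl member. For these two ends, the reaction energy in electronic energy between the separate, relaxed molecules of the two sides at ωB97M-V/def2-TZVP//B3LYP-D3(BJ)/def2-SVP in the gas phase for the bromo member, -30.7 kcal/mol, is higher than that for the methylsulfonyl member, -32.4 kcal/mol.

One more pair of barrier numbers remains to set beside the first: the barrier in electronic energy above the separated molecules at B3LYP-D3(BJ)/def2-SVP in the gas phase for the bromo member, 20.1 kcal/mol, is higher than that for the methylsulfonyl member, 15.0 kcal/mol.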